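`CC(=O)[N-:5][N+:8](C)=[CH2:7].C[C:6]#[CH:3]`

An acetyl group sits on N5, a methyl group sits on N8, and C7 is a methylene end, in the step drawn as `CC(=O)[N-:5][N+:8](C)=[CH2:7].C[C:6]#[CH:3]>>CC(=O)[N:5]1[N:8](C)[CH2:7][CH:3]=[C:6]1C`. On the other partner, a methyl group sits on C6 and one hydrogen on C3. The step drawn here, read from left to right, is a 1,3-dipolar cycloaddition of an azomethine imine to an alkyne.

What is each molecule? The azomethine imine `[CH2:7]=[N+:8](C)[N-:5]C(C)=O` is an open chain of three reacting atoms, C7, N8 and N5. The central nitrogen N8 carries the formal positive charge and a double bond to C7. The end nitrogen N5 carries the formal negative charge and is bonded to the carbonyl carbon of the acetyl group. The alkyne `[CH:3]#[C:6]C` is propyne, with its triple bond C3-C6 running from the terminal carbon C3 to the inner carbon C6.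

Which atoms of the two molecules are joined? C7-C3 forms, a new bond from the methylene carbon to the terminal alkyne carbon. N5-C6 forms, a new bond from the acetylated nitrogen to the carbon that bears the methyl group.

What happens to the bonds already present? C7-N8 drops to a single bond, and C3-C6 drops to a double bond. No bond is drawn as breaking, and the nitrogen-nitrogen bond stays in place.

What is new in the product? The molecule `CC(=O)[N:5]1[C:6](C)=[CH:3][CH2:7][N:8]1C` holds a five-membered ring with two neighbouring nitrogens and one carbon-carbon double bond. Neither nitrogen bears a formal charge now. C7 is a ring methylene, C3 keeps its hydrogen, and C6 keeps its methyl group.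

Counted from the separated molecules: electronic energies, gas phase, geometries from B3LYP-D3(BJ)/def2-SVP throughout. Between B3LYP/def2-SVP and B3LYP-D3(BJ)/def2-SVP this step's barrier moves by -7.1 kcal/mol: from 15.9 kcal/mol to 8.8 kcal/mol. In its class, 53 steps computed alike, the same change comes to -7.6 kcal/mol in the median and to between -9.3 kcal/mol and -6.8 kcal/mol in eight of ten: this step lies inside that span. Add the class's median to a barrier at B3LYP/def2-SVP: in eight of ten or more of these steps the sum lay within 1.7 kcal/mol of the barrier at B3LYP-D3(BJ)/def2-SVP; on a next step of the class allow for as much. For this step too the sum came within the allowance: 8.3 kcal/mol, 0.5 kcal/mol from its barrier at B3LYP-D3(BJ)/def2-SVP; without the median added the miss is 7.1 kcal/mol; this step is one of the 53 steps counted.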